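`F[C:8]1=[C:6](Cl)[C:4](=[O:5])[C:3](=[O:7])[O:1]1>>[O+:7]#[C-:3].F[C:8](=[O:1])[C:6](Cl)=[C:4]=[O:5]` and `CC(C)[C:8]1=[C:6](Cl)[C:4](=[O:5])[C:3](=[O:7])[O:1]1>>CC(C)[C:8]([C:6](Cl)=[C:4]=[O:5])=[O:1].[C-:3]#[O+:7]`.

Taken from left to right as drawn, the one reaction is a loss of carbon monoxide from a furan-2,3-dione to an alpha-oxoketene and so is the other.

One change separates the two reactants: C8 carries fluorine in the fluoro member and an isopropyl group in the isopropyl member. Left-hand side, in each case: a single molecule, a five-membered ring. The ring runs O1, C3, C4, C6, C8 and back to O1, with O7 doubly bonded on C3, O5 doubly bonded on C4, chlorine on C6, and a double bond between C6 and C8. Right-hand side, in each case: two molecules, carbon monoxide and an open chain. The carbon monoxide is C3 and O7. The chain runs O1, C8, C6, C4, O5. Two bonds are gone, O1-C3 and C3-C4, so the ring is open. No bond joins a new pair of atoms. C3-O7 rises to a triple bond, O1-C8 rises to a double bond, C4-C6 rises to a double bond, and C6-C8 drops to a single bond. The changed group stands on C8 on both sides: a ring carbon on the left, a carbonyl carbon on the right. So it sits on an atom whose bonds change, O1-C8 and C6-C8, and next to O1, one end of the broken O1-C3.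

Either member's reaction energy is a difference between the separate, relaxed molecules of the two sides: right-hand side less left-hand side; the four numbers rest on the structures optimised in the gas phase; reaction energies are ranked with their signs, the more negative being the lower, and not ranked at 1.0 kcal/mol or less apart; only the medium changes; the reaction energies stay electronic and at B3LYP-D3(BJ)/def2-SVP.

The reaction energies in the gas phase are 8.6 kcal/mol (the fluoro member) and 25.3 kcal/mol (the isopropyl member); the fluoro member's reaction energy is the lower of the two, by 16.7 kcal/mol.

Taken in a conductor-like polarizable continuum model of acetonitrile, the reaction energy is 9.5 kcal/mol in the fluoro member's case and 27.6 kcal/mol in the isopropyl member's; the two differ by 18.1 kcal/mol, with the fluoro member the lower.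

The difference, the isopropyl member's reaction energy less the fluoro member's, is itself a reaction energy: that of a formal exchange, the isopropyl member's reaction run forwards and the fluoro member's run backwards.

The fluoro member's reaction energy shifts by +0.9 kcal/mol between the gas phase and the conductor-like model of acetonitrile; the isopropyl member's shifts by +2.3 kcal/mol; the difference reads +16.7 kcal/mol in the gas phase and +18.1 kcal/mol in the conductor-like model of acetonitrile and so changes by 1.4 kcal/mol.

From 235 reactions of this class 341 pairs were formed and counted: signs aside, the median is 1.7 kcal/mol for a reaction energy's shift and 0.4 kcal/mol for a difference's change, and 1.0 kcal/mol bounds the change in eight pairs out of ten; a lower member can be named in the gas phase in 196 pairs: in the conductor-like model of acetonitrile the same member is lower in 185, the other in 1, and the call is too close in 10; this pair is part of that count.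

Given a further pair from this class, no correction is applied: the difference in the gas phase is taken over in the conductor-like model of acetonitrile, and eight times out of ten that misses by 1.0 kcal/mol or less; the ranking is kept in 185 of 196 ranked pairs; one reaction energy alone shifts by 1.7 kcal/mol in the median, at least double the 0.4 kcal/mol of a difference; the accuracy of the continuum model is not what these counts test.

This pair: a change of 1.4 kcal/mol in the difference, outside the 1.0 kcal/mol that covers eight pairs in ten; in the gas phase as in the conductor-like model of acetonitrile, the lower reaction energy belongs to the fluoro member.

How often such an estimate holds was counted on some computed cases of the class; for further cases it may hold less often.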